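The forecaster thought of a cycloaddition of a ketene with an aldehyde that would close a four-membered lactone ring. I start there and read the drawing myself. Partner A is `C[CH:4]=[C:2]=O`, which bears C2 and C4, and partner B is `CC(C)(C)OC[CH:9]=[O:7]`, which bears O7 and C9. The product is a four-membered ring with one oxygen in it. C4 carries the methyl group. C9 carries the tert-butoxymethyl group. C2 stays a carbonyl carbon. Two bonds must form, C4-C9 and C2-O7. C4-C2 drops to a single bond. C9-O7 drops to a single bond. That is all the drawing tells me, so I go back to the forecaster's reasoning.

The forecaster reasoned that the group on C9 would not strongly activate the aldehyde toward attack. It expected the uncatalysed barrier to be that of a thermal cycloaddition of moderately polar partners. It guessed a figure for the climb from the complex of the two partners.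

Then the lengths. The forecaster reasoned that C2 would be strongly electrophilic and that O7 would be the nucleophilic end. It expected C2-O7 to be fairly advanced at the transition state. It thought the methyl group on C4 would slow the other bond. It expected C4-C9 to stay long there.

Then the look of the transition state. The forecaster reasoned that the exothermic ring closure would place the transition state before the midpoint. It argued that the uneven bond formation and the height of the barrier would draw it back toward the middle. It concluded that the transition state would be central.

Now I open the calculation and take one question at a time. Before any energy, I fix the terms. What follows is enthalpy at ωB97M-V/def2-TZVP on geometries from B3LYP-D3(BJ)/def2-SVP in the gas phase wherever nothing else is named, with each barrier counted from the complex of the two partners.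

Where do the frontier orbitals lie? Partner A has the HOMO of partner A at -6.2 eV at B3LYP-D3(BJ)/def2-SVP and the LUMO of partner A at -1.0 eV at B3LYP-D3(BJ)/def2-SVP. Partner B has the HOMO of partner B at -7.1 eV at B3LYP-D3(BJ)/def2-SVP and the LUMO of partner B at -0.8 eV at B3LYP-D3(BJ)/def2-SVP. Pairing them across, the gap from the HOMO of partner B to the LUMO of partner A at B3LYP-D3(BJ)/def2-SVP, 6.0 eV, is larger than the gap from the HOMO of partner A to the LUMO of partner B at B3LYP-D3(BJ)/def2-SVP, 5.4 eV. I note that and move on.

What does it cost to bring the partners into the shape of the saddle point? The electronic distortion energy of partner A at B3LYP-D3(BJ)/def2-SVP in the gas phase, 19.3 kcal/mol, is larger than that of partner B, 7.4 kcal/mol. Against that cost stands an electronic interaction energy of -8.5 kcal/mol between the two distorted partners at the transition state at B3LYP-D3(BJ)/def2-SVP in the gas phase.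

Now the climb itself. As a start, the calculation gives a barrier in electronic energy above the separated molecules at B3LYP-D3(BJ)/def2-SVP in the gas phase that comes to 18.3 kcal/mol. The figure I want is a barrier in enthalpy above the complex of the two partners at ωB97M-V/def2-TZVP//B3LYP-D3(BJ)/def2-SVP in the gas phase that comes to 27.1 kcal/mol. The blind forecast of 28.0 kcal/mol for the barrier in enthalpy above the complex of the two partners at ωB97M-V/def2-TZVP//B3LYP-D3(BJ)/def2-SVP in the gas phase was 0.9 kcal/mol too high, which counts as a hit.

Beyond the saddle point lies the product. Next comes a reaction energy in enthalpy between the minima at the two ends of the path at ωB97M-V/def2-TZVP//B3LYP-D3(BJ)/def2-SVP in the gas phase that comes to -27.9 kcal/mol.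

Now the geometry. I take the carbon-carbon bond. The optimised structure has a C4-C9 distance of 2.28 Å at the transition state. The forecast of 2.30 Å for C4-C9 was 0.02 Å too long, which counts as a hit. I turn to the carbon-oxygen bond. The computed structure has a C2-O7 distance of 1.82 Å. The forecast of 1.80 Å for C2-O7 was 0.02 Å too short, which counts as a hit. For scale, the finished ring has a C4-C9 distance of 1.55 Å at the product end of the path and a C2-O7 distance of 1.37 Å.

How far have the electrons moved? I need the terms for that too. By bond order is meant the Wiberg bond order in the IAO basis, by charge the IAO charge, at B3LYP-D3(BJ)/def2-SVP. C2 has a charge of 0.42 e on C2 at the reactant end of the path and then a charge of 0.45 e on C2 at the transition state. C4 shows a charge of -0.35 e on C4 at the reactant end of the path and then a charge of -0.27 e on C4 at the transition state. C9 shows a charge of 0.28 e on C9 at the reactant end of the path and then a charge of 0.24 e on C9 at the transition state. O7 shows a charge of -0.38 e on O7 at the reactant end of the path and then a charge of -0.43 e on O7 at the transition state. Between the molecules, partner A has given up 0.03 e of charge at the transition state, and partner B has taken up 0.03 e of charge at the transition state.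

Now the bonds at the saddle point. The two new ones carry a bond order of 0.31 for C4-C9 at the transition state and a bond order of 0.41 for C2-O7. The two old ones carry a bond order of 1.39 for C4-C2 and a bond order of 1.40 for C9-O7. I set the new ones against the product. C4-C9 has covered 31% of the way to its product bond order at the transition state, and C2-O7 has covered 39% of the way to its product bond order. The two forming bonds have made 35% of their change in bond order on average. The calculation also assigns a synchronicity of 0.89 at the transition state. Along the path the bonds change in one stage. On the look of the saddle point, the blind forecast that the transition state would be central does not hold: the transition state is early.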